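How high is the barrier for `COC(=O)C[C:5](=[O:8])[CH:6]=[C:2]=[O:10].CS(=O)(=O)/[N:7]=[CH:9]/C>>COC(=O)C[C:5]1=[CH:6][C:2](=[O:10])[N:7](S(C)(=O)=O)[C@H:9](C)[O:8]1`, and how far does it differ from one surrounding to the next?

Start with the bonds. Two bonds form, O8-C9 and C2-N7, and nothing breaks outright; the remaining changes are changes of bond order along the atoms between them. Look at the left-hand partner. It is a ketene carrying a ketone. C2 is the central ketene carbon, double-bonded to C6 on one side and to O10 on the other. C6 bears one hydrogen and is joined by a single bond to the ketone carbon C5, and C5 bears O8 as its double-bonded oxygen. O8, C5, C6 and C2 therefore make an open chain of four atoms with a double bond at each end.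

The other partner is an imine. N7 carries the methanesulfonyl group, C9 carries a methyl group and a hydrogen, and C9-N7 is a double bond. These two atoms close the chain: O8 joins C9 and C2 joins N7. The product ring has six atoms: O8, C5, C6, C2, N7 and C9.

Now do the bookkeeping on the ring. O8-C5 drops to a single bond, C9-N7 drops to a single bond, C6-C2 drops to a single bond, and C5-C6 rises to a double bond. C2-O10 is drawn as a double bond on both sides of the arrow, with C2 a ketene carbon on the left and a ring carbonyl carbon bonded to N7 on the right. C9 is a stereocentre in the product, bearing O8, N7, the methyl group and a hydrogen. The ester side chain on C5 and the sulfonyl group on N7 appear unchanged. Every change named here belongs to one step, with one saddle point between the complex of the partners and the product.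

How high is that saddle point?

No structure was relaxed in a solvent: each number there rests on single points at the gas-phase geometries and is set against the gas phase; energies are electronic, at B3LYP-D3(BJ)/def2-SVP, the barrier counted from the complex of the two partners; 0.5 kcal/mol or less counts as about the same.

The calculation gives this step a barrier of 10.3 kcal/mol in the gas phase.

In the conductor-like model acetonitrile lowers the barrier by 1.9 kcal/mol and toluene lowers it by 1.1 kcal/mol.

In SMD acetonitrile lowers the barrier by 2.7 kcal/mol and toluene lowers it by 2.0 kcal/mol.

Between the conductor-like model and SMD the barrier differs most for toluene: by 0.9 kcal/mol, SMD's being the lower.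

Charges are IAO charges.

The labelled atoms are the ketone oxygen O8, the ketone carbon C5, the ketene carbons C6 and C2, the ketene oxygen O10, the imine nitrogen N7 and the imine carbon C9, and at them O8-C9 forms, C2-N7 forms, C5-C6 rises to a double bond, O8-C5 drops to a single bond, C6-C2 drops to a single bond and C9-N7 drops to a single bond.

At the transition state the labelled atoms bear about as much charge, signs aside, as at the reactant end of the path.

Of every 100 steps computed alike whose labelled atoms bear about as much charge, signs aside, at the transition state, acetonitrile in the conductor-like model lowers the barrier in 46, leaves it about the same in 36 and raises it in 18: this step is one of the 46 with the lower barrier; in SMD acetonitrile lowers this step's barrier.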